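In `CO[C:5]1=[CH:1][CH:9]=[CH:4]CC1` a methoxy group sits on C5, and C5 is one end of a run of four ring carbons, C5, C1, C9 and C4, with double bonds at C5-C1 and C9-C4. The other end, C4, carries one hydrogen and stands next to a methylene group of the ring; C5 has the other methylene group as its neighbour. In `O=C[C:2]#[C:7]c1ccccc1` the triple bond C2-C7 has a formyl group on C2 and a phenyl group on C7. The step as drawn is `CO[C:5]1=[CH:1][CH:9]=[CH:4]CC1.O=C[C:2]#[C:7]c1ccccc1>>CO[C@:5]12CC[C@H:4]([CH:9]=[CH:1]1)[C:7](c1ccccc1)=[C:2]2C=O`. Two bonds form, C5-C2 and C4-C7: the carbon with the methoxy group joins the carbon with the formyl group, and the ring carbon C4 joins the carbon with the phenyl group. C1-C9 rises to a double bond. C5-C1 and C9-C4 each drop to a single bond. In `CO[C@@:5]12[CH:1]=[CH:9][C@@H:4](CC1)[C:7](c1ccccc1)=[C:2]2C=O`, C2-C7 stands as a double bond. As drawn, from left to right, this step is a Diels-Alder reaction with an alkyne as the dienophile. Turning an acyl group about its bond to the alkyne carbon can give more than one saddle point, and only one of them is given here, so its barrier is not shown to be the lowest; a check of eight reactions of amide, aldehyde, trifluoromethyl ketone and diester alkynes (b3lyp-d3bj with def2-svp, up to five starts each) found two to four, the two lowest about the same in height on six, close on two.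

The saddle point and the minima on both sides were optimised at B3LYP-D3(BJ)/def2-SVP, and at the saddle point the reacting atoms form a ring of six atoms. Every other level in this discussion is a single point on those geometries. How high is the barrier at the geometry's own level? What does each single point give for the same saddle point, and how far does each stand from that reference? What reaction energy belongs to each level? And what does the dispersion term contribute?

Unless something else is named, an energy here is an electronic energy at B3LYP-D3(BJ)/def2-SVP in the gas phase and a barrier is counted from the separated molecules. For the geometry's own level, the calculation arrives at a barrier that comes to 11.3 kcal/mol above the separated molecules, in electronic energy at B3LYP-D3(BJ)/def2-SVP in the gas phase. The series of single points opens with a barrier that comes to 23.0 kcal/mol above the separated molecules, in electronic energy at B3LYP/6-31G(d)//B3LYP-D3(BJ)/def2-SVP in the gas phase. Its neighbour, with another basis set, shows a barrier that comes to 23.9 kcal/mol above the separated molecules, in electronic energy at B3LYP/def2-SVP//B3LYP-D3(BJ)/def2-SVP in the gas phase. Another functional brings a barrier that comes to 12.5 kcal/mol above the separated molecules, in electronic energy at PBE0-D3(BJ)/def2-TZVP//B3LYP-D3(BJ)/def2-SVP in the gas phase. The two remaining names form a pair, and the one comes out with a barrier that comes to 16.0 kcal/mol above the separated molecules, in electronic energy at ωB97X-D/def2-SVP//B3LYP-D3(BJ)/def2-SVP in the gas phase. The other has a barrier that comes to 18.2 kcal/mol above the separated molecules, in electronic energy at ωB97M-V/def2-TZVP//B3LYP-D3(BJ)/def2-SVP in the gas phase.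

Now the two ends of the step. The geometry's own level gives a -43.9 kcal/mol reaction energy between the separate, relaxed molecules of the two sides, in electronic energy at B3LYP-D3(BJ)/def2-SVP in the gas phase. The single points, taken in the same order, open with a -30.6 kcal/mol reaction energy between the separate, relaxed molecules of the two sides, in electronic energy at B3LYP/6-31G(d)//B3LYP-D3(BJ)/def2-SVP in the gas phase and continue with a -30.1 kcal/mol reaction energy between the separate, relaxed molecules of the two sides, in electronic energy at B3LYP/def2-SVP//B3LYP-D3(BJ)/def2-SVP in the gas phase. Next stands a -46.3 kcal/mol reaction energy between the separate, relaxed molecules of the two sides, in electronic energy at PBE0-D3(BJ)/def2-TZVP//B3LYP-D3(BJ)/def2-SVP in the gas phase. The series closes with a -49.3 kcal/mol reaction energy between the separate, relaxed molecules of the two sides, in electronic energy at ωB97X-D/def2-SVP//B3LYP-D3(BJ)/def2-SVP in the gas phase and a -44.8 kcal/mol reaction energy between the separate, relaxed molecules of the two sides, in electronic energy at ωB97M-V/def2-TZVP//B3LYP-D3(BJ)/def2-SVP in the gas phase.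

Back at the saddle point, the shifts come in the same order of levels. To begin, with B3LYP-D3(BJ)/def2-SVP as the reference, B3LYP/6-31G(d)//B3LYP-D3(BJ)/def2-SVP gives a barrier, counted from the separated molecules, that is 11.7 kcal/mol higher, in electronic energy in the gas phase. Next in that order, with B3LYP-D3(BJ)/def2-SVP as the reference, PBE0-D3(BJ)/def2-TZVP//B3LYP-D3(BJ)/def2-SVP gives a barrier, counted from the separated molecules, that is 1.2 kcal/mol higher, in electronic energy in the gas phase. Then, with B3LYP-D3(BJ)/def2-SVP as the reference, ωB97X-D/def2-SVP//B3LYP-D3(BJ)/def2-SVP gives a barrier, counted from the separated molecules, that is 4.7 kcal/mol higher, in electronic energy in the gas phase. Closing the series, with B3LYP-D3(BJ)/def2-SVP as the reference, ωB97M-V/def2-TZVP//B3LYP-D3(BJ)/def2-SVP gives a barrier, counted from the separated molecules, that is 6.9 kcal/mol higher, in electronic energy in the gas phase. And what does the dispersion term itself contribute? At B3LYP-D3(BJ)/def2-SVP, in electronic energy, the D3(BJ) dispersion term lowers the barrier, counted from the separated molecules, by 12.6 kcal/mol.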